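`COc1ccccc1[C:8]1=[C:2](C(F)(F)F)[CH2:1][O:5][C:9](=O)[CH2:3]1`

Two bonds have to be broken in this step, C3-C9 and C1-O5, and as drawn no bond forms between atoms that were unconnected. The reactant is `COc1ccccc1[C:8]1=[C:2](C(F)(F)F)[CH2:1][O:5][C:9](=O)[CH2:3]1`. Its ring has six atoms, five carbons and one oxygen. Going round the ring, C8 is double-bonded to C2, C2 is joined to the methylene carbon C1, C1 to the ring oxygen O5, O5 to the carbonyl carbon C9, C9 to the methylene carbon C3, and C3 back to C8. C9 carries the carbonyl oxygen outside the ring, so C9 and O5 make up an ester link within the ring. The two carbons of the ring double bond both bear substituents: C8 carries an aryl ring with a methoxy group ortho to the point of attachment, and C2 carries a trifluoromethyl group. C1 and C3 each carry two hydrogens and no other group. Four further bonds change in the same step: C3-C8 rises to a double bond, C2-C1 rises to a double bond, C8-C2 drops to a single bond, and O5-C9 rises to a double bond. The ring thereby opens into two molecules. One is carbon dioxide, `O=[C:9]=[O:5]`, built from C9, O5 and the carbonyl oxygen. The other is the diene `[CH2:3]=[C:8]([C:2](=[CH2:1])C(F)(F)F)c1ccccc1OC`, a chain of four carbons running C3, C8, C2, C1, with methylene ends at C3 and C1. The aryl ring with its methoxy group stays on C8, now an inner carbon of the diene, and the trifluoromethyl group stays on C2, the other inner carbon. No hydrogen moves: C1 and C3 each keep their two. For this reaction's class there is a card, counted over 38 reactions that we computed ourselves; as drawn, each is a retro-hetero-Diels-Alder loss of carbon dioxide from a 3,6-dihydro-2-pyranone to a diene, and each has a path that joins its two ends; all of them start from a 3,6-dihydro-2-pyranone with groups at positions 4 and 5, and have an aryl or hetaryl group as their varied group. The level is ωB97M-V/def2-TZVP//B3LYP-D3(BJ)/def2-SVP in the gas phase, the energies are electronic, and a barrier counts from the minimum at the reactant end of the path. The card's barriers have a median of 44.5 kcal/mol; eight of ten lie between 43.0 kcal/mol and 48.5 kcal/mol. How far such an estimate carries, the members show: left out in turn and given the median of the others, they are missed by 1.7 kcal/mol on the mean; for 71% of them the estimate lies within two kcal/mol. This reaction's own estimate, made without it, is 44.5 kcal/mol. The barrier from the calculation itself is 45.0 kcal/mol. Against the card's middle eight tenths this barrier lies inside the span. The estimate came out 0.5 kcal/mol too low, a miss smaller than the card's mean error of 1.7 kcal/mol. At the saddle point, for C3-C9 eight of ten of the card's reactions have 1.70 Å to 1.78 Å, the card estimates 1.75 Å, and the calculation gives 1.77 Å; for C1-O5 eight of ten of the card's reactions have 2.17 Å to 2.25 Å, the card estimates 2.22 Å, and the calculation gives 2.22 Å. The saddle point is central, judged by how far the bond changes have come.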